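Look at the alkyne end of the drawing, the part a bench chemist reaches for. In `COc1cccc(C[C:3]#[CH:1])c1`, the 3-methoxyphenyl member, the terminal carbon C1 carries a hydrogen and nothing else. C3, its partner in the triple bond, carries a methylene, and that methylene holds the ring. The other reactant is nitrous oxide, `[N-:9]=[N+:2]=[O:8]`, a chain of three atoms with N2 in the middle, O8 at one end and N9 at the other. Neither end of that chain carries a group, and this partner is the same molecule in all five members.

The reaction as drawn is `[N-:9]=[N+:2]=[O:8].COc1cccc(C[C:3]#[CH:1])c1>>COc1cccc(C[c:3]2[n:9][n:2][o:8][cH:1]2)c1`. C1 takes O8 and C3 takes N9. Two bonds form, O8-C1 and N9-C3, and N2 stays in the middle of the chain and makes no new bond to carbon. Nothing leaves: every atom of both starting molecules is still present in the product, `COc1cccc(C[c:3]2[cH:1][o:8][n:2][n:9]2)c1`, a five-membered ring with C1 still holding its hydrogen and C3 still holding the methylene. At the transition state of every member, the reacting atoms form a ring of five atoms.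

What differs between the members sits on that methylene, and the methylene stands between the varied group and C3. Neither C1 nor C3 ever carries the varied group directly. Four of the five members put a six-membered carbon ring on the methylene, and three of those differ only in the place of one methoxy group. In the 2-methoxyphenyl member, `C#CCc1ccccc1OC`, the methoxy group stands on the ring carbon next to the attachment point. In the 3-methoxyphenyl member it stands with one ring carbon in between. In the 4-methoxyphenyl member, `C#CCc1ccc(OC)cc1`, it stands straight across the ring from the attachment point. The 3,5-difluorophenyl member, `C#CCc1cc(F)cc(F)c1`, has two fluorines in place of a methoxy group, each with one ring carbon between it and the attachment point. The (trimethylsilyl)methyl member, `C#CCC[Si](C)(C)C`, has no ring at all: a second methylene, then a silicon atom with three methyl groups.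

That gives a reader three plain questions. Does moving a methoxy group round the ring change the height of the barrier? Do two fluorines change it? Does a silicon group in place of the ring change it?

Now the height. For everything that carries an energy from here on, energies are given in electronic energy at ωB97M-V/def2-TZVP//B3LYP-D3(BJ)/def2-SVP in the gas phase and a barrier is counted from the separated molecules, unless something else is named. Take the pair with the methoxy group away from the carbon next to the attachment point: the barrier in electronic energy above the separated molecules at ωB97M-V/def2-TZVP//B3LYP-D3(BJ)/def2-SVP in the gas phase for the 3-methoxyphenyl member, 28.8 kcal/mol, and that for the 4-methoxyphenyl member, 28.7 kcal/mol, are about the same. The pair that carries fluorine and silicon comes next: the barrier in electronic energy above the separated molecules at ωB97M-V/def2-TZVP//B3LYP-D3(BJ)/def2-SVP in the gas phase for the (trimethylsilyl)methyl member, 28.4 kcal/mol, and that for the 3,5-difluorophenyl member, 29.1 kcal/mol, are about the same. The one still open carries its methoxy group on the ring carbon next to the attachment point, and here the calculation gives a barrier of 27.9 kcal/mol in electronic energy above the separated molecules at ωB97M-V/def2-TZVP//B3LYP-D3(BJ)/def2-SVP in the gas phase for the 2-methoxyphenyl member. The whole span comes to a range of 1.2 kcal/mol between the lowest and the highest value of the barrier in electronic energy above the separated molecules at ωB97M-V/def2-TZVP//B3LYP-D3(BJ)/def2-SVP in the gas phase in the series. Next to it stands a range of 1.2 kcal/mol between the lowest and the highest value of the barrier in electronic energy above the separated molecules at B3LYP-D3(BJ)/def2-SVP in the gas phase in the series.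

Which other quantity moves from member to member? Start with the energy of the whole reaction, from the two starting molecules to the closed ring. In rising order of the reaction energy in electronic energy between the separate, relaxed molecules of the two sides at ωB97M-V/def2-TZVP//B3LYP-D3(BJ)/def2-SVP in the gas phase: the 2-methoxyphenyl member, -46.7 kcal/mol; the 3-methoxyphenyl member, -45.6 kcal/mol, and the (trimethylsilyl)methyl member, -45.4 kcal/mol, and the 4-methoxyphenyl member, -45.4 kcal/mol, and the 3,5-difluorophenyl member, -45.3 kcal/mol, about the same.

Next comes the transition state itself. Two bonds are forming there, and anyone planning a reaction wants to know how far they have come. For this part, bond orders are Wiberg bond orders in the IAO basis, at B3LYP-D3(BJ)/def2-SVP. The transition state is early in all five members. The two forming bonds have made 27% of their change in bond order on average at the transition state of the 2-methoxyphenyl member, and the two forming bonds have made 27% of their change in bond order on average at the transition state of the 3,5-difluorophenyl member. The two forming bonds have made 27% of their change in bond order on average at the transition state of the (trimethylsilyl)methyl member.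

How long are the forming bonds in the optimised structures? The saddle points show lengths of 2.13 Å for O8-C1 and 2.05 Å for N9-C3 at the transition state of the 2-methoxyphenyl member, then lengths of 2.12 Å for O8-C1 and 2.04 Å for N9-C3 at the transition state of the (trimethylsilyl)methyl member, then lengths of 2.12 Å for O8-C1 and 2.05 Å for N9-C3 at the transition state of the 3-methoxyphenyl member.

One question remains on that ring of five atoms: how evenly do the two new bonds change on the way there? Here the computed answer is a synchronicity of 0.91 at the transition state of the 3-methoxyphenyl member, beside a synchronicity of 0.91 at the transition state of the (trimethylsilyl)methyl member. Then comes a synchronicity of 0.91 at the transition state of the 2-methoxyphenyl member.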